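In `[CH2:8]=[N+:6]=[N-:7].C[C:9](C1CC1)=[CH2:5]>>C[C@:9]1(C2CC2)[N:7]=[N:6][CH2:8][CH2:5]1`, two bonds have to be made, C8-C5 and N7-C9, and no atom pair that is bonded in the reactants comes apart. As drawn, from left to right, this step is a 1,3-dipolar cycloaddition of a diazo compound to an alkene.

What are the two molecules? One is diazomethane, `[CH2:8]=[N+:6]=[N-:7]`: a chain of C8, N6 and N7, with a methylene end at C8, the formal positive charge on N6, the atom between C8 and N7, and the formal negative charge on the terminal nitrogen N7. The other is an alkene, `[CH2:5]=[C:9](C)C1CC1`, with a double bond between C5 and C9. C5 is a methylene end with two hydrogens. C9 carries a methyl group and a cyclopropyl ring and bears no hydrogen.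

Which atom meets which? The methylene end C8 of the diazo compound binds the methylene end C5 of the alkene. The terminal nitrogen N7 binds C9, the carbon with the two substituents.

What becomes of the multiple bonds? C8-N6 drops to a single bond, and C5-C9 drops to a single bond. N6-N7 is drawn as a double bond on both sides of the arrow. The cyclopropyl ring keeps its three carbons as drawn.

What is new in the product, `C[C@@:9]1(C2CC2)[CH2:5][CH2:8][N:6]=[N:7]1`? A ring of five atoms, closed by the two new bonds and holding the nitrogen-nitrogen double bond, and the formal charges are gone. C9 now bears N7, C5, the methyl group and the cyclopropyl ring, four different groups, and is drawn with one configuration. C8 and C5 are now methylene groups of the ring.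

Geometries from B3LYP-D3(BJ)/def2-SVP; on them electronic energies in the gas phase, barriers from the separated molecules. Between B3LYP-D3(BJ)/def2-SVP and ωB97M-V/def2-TZVP this step's barrier moves by +4.0 kcal/mol: from 13.6 kcal/mol to 17.6 kcal/mol. Its class, 639 steps computed alike, has a median of +4.0 kcal/mol for that change, with eight of ten from +3.2 kcal/mol to +5.8 kcal/mol: this step lies inside that span. Add the class's median to a barrier at B3LYP-D3(BJ)/def2-SVP: in eight of ten or more of these steps the sum lay within 1.8 kcal/mol of the barrier at ωB97M-V/def2-TZVP; on a next step of the class allow for as much. On this step itself 13.6 kcal/mol with the median added gives 17.6 kcal/mol, 0.0 kcal/mol from the 17.6 kcal/mol at ωB97M-V/def2-TZVP: within that allowance; without the median added the miss is 4.0 kcal/mol; this step is itself among the 639 steps counted.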